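Trust only what the drawing can prove, and start there. On the left stands `COC(=O)[N-:3][N+:4](C)=[CH2:6]`, a chain of three atoms: N3, N4 and C6. N3 carries the formal negative charge and a methoxycarbonyl group. N4 carries the formal positive charge and a methyl group, and it is double-bonded to C6, a methylene end with two hydrogens. Beside it stands `COC(=O)OC[C:5]#[CH:8]`. Its triple bond joins C5 and C8. C8 is the terminal carbon and bears one hydrogen. C5 bears a methylene group, and on the oxygen of that methylene hangs a methyl carbonate group.

On the right stands `COC(=O)OC[C:5]1=[CH:8][CH2:6][N:4](C)[N:3]1C(=O)OC`. Read atom by atom, this structure holds a ring of five atoms with one carbon-carbon double bond in it. The ring runs through C5, C8, C6, N4 and N3. Two bonds form: C6-C8 and N3-C5. C6-N4 drops to a single bond. C8-C5 is drawn triple on the left and double on the right. The methoxycarbonyl group stays on N3, the methyl group stays on N4, and the methylene with its carbonate stays on C5.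

The step drawn here, read from left to right, is a 1,3-dipolar cycloaddition of an azomethine imine to an alkyne.

The drawing names the atoms to watch: C6 and C8 are one pair, N3 and C5 the other. Numbers need their terms stated. Bond orders are Wiberg bond orders in the IAO basis. Unless something else is named, barriers are counted from the complex of the two partners and given in electronic energy, in the gas phase, at B3LYP-D3(BJ)/def2-SVP.

How do the pairs C6 and C8, and N3 and C5, stand near the opening of the stretch? 1% of the way along the stretch of the path in which the bonds change, the electronic energy at B3LYP-D3(BJ)/def2-SVP in the gas phase lies 7.6 kcal/mol above the complex of the two partners; C6-C8 measures 2.68 Å (bond order 0.07), N3-C5 measures 2.66 Å (0.05).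

Which spot on that stretch holds the transition state? The transition state comes at 25% of the stretch of the path in which the bonds change.

How high is that saddle point, and can one level alone be trusted on it? Its height comes out as a barrier of 13.4 kcal/mol at B3LYP-D3(BJ)/def2-SVP in the gas phase, in electronic energy, above the complex of the two partners. Beside it stands a barrier of 14.7 kcal/mol at ωB97M-V/def2-TZVP//B3LYP-D3(BJ)/def2-SVP in the gas phase, in electronic energy, above the complex of the two partners.

How far have the bond changes come at that point? Judged by how far the bond changes have come at the transition state, 26% on average (under 40% early, over 60% late), the transition state is early; the per cent of the stretch says where it lies on the way, which is another measure. The path has a single stage.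

And what do C6-C8 and N3-C5 look like at the close of the stretch? 97% of the way along the stretch of the path in which the bonds change, the electronic energy at B3LYP-D3(BJ)/def2-SVP in the gas phase lies 43.4 kcal/mol below the complex of the two partners; C6-C8 measures 1.53 Å (bond order 1.00), N3-C5 measures 1.47 Å (0.96). At 97% of that stretch the path is not yet at its end: the energy there lies 10.1 kcal/mol above the minimum at the product end of the path. The calculation gives a -53.5 kcal/mol reaction energy at B3LYP-D3(BJ)/def2-SVP in the gas phase, in electronic energy, between the minima at the two ends of the path.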